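Look at the reactant with me, `C[C@@H]1[C@H]2[C@@H]1[CH2:6][O:5]2`, with nothing but the drawing at hand. The forecaster thought of C6 at once. The forecaster reasoned that both hydrogens on that methylene carbon would leave and bond to each other. It reasoned that C6 would be left divalent with a lone pair, and that the neighbouring O5 would support it by donation. You can read the bookkeeping off the drawn structures yourself: C6-H6a breaks, C6-H6b breaks, H6a-H6b forms, and the product side is `C[C@@H]1[C@H]2[C@@H]1[C-:6]=[O+:5]2` with `[H][H]`.

How high did the forecaster think the barrier would be? The forecaster argued that the barrier should contain essentially the whole cost of turning a saturated carbon into a carbene, with some extra for pressing the two hydrogens toward each other. It expected the lone pair on oxygen to make the carbene more comfortable and so to bring the barrier down. Against that, it expected the small fused bicyclic frame to add to the cost, since the partial double bond to oxygen should want a wide angle that the ring could not give. The methyl group was thought to be too remote to count. On balance the forecaster expected a high barrier.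

And the geometry at the saddle point? The forecaster reasoned that the product would lie high above the reactant, so that the transition state should look like the product. It therefore expected the two hydrogens to be close to their final distance. It expected C6-H6a to be largely broken and clearly stretched. Its guess for the position was a late transition state.

The saddle point and the energies at ωB97X-D3/def2-TZVP are those of the data set of Grambow, Pattanaik and Green: electronic energies in the gas phase, each side as the set optimised it, the molecules of a side together as one complex. The set checked that the motion of the imaginary mode fits the bonds that change and reports no path followed down from the saddle point. Bond orders (Wiberg, IAO basis) and IAO charges are ours, at B3LYP-D3(BJ)/def2-SVP on the set's geometries, as is any energy named at that level.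

Begin with the three reacting atoms, which form a ring of three at the saddle point. What is the distance between the two hydrogens there? The optimised structure has an H6a-H6b distance of 0.91 Å at the transition state, beside an H6a-H6b distance of 0.75 Å in the products' complex. The blind forecast of 1.00 Å for H6a-H6b at the transition state is 0.09 Å longer than the calculated value and counts as a hit.

Now turn to the two bonds from carbon to hydrogen. For C6-H6a you have a C6-H6a distance of 1.09 Å in the reactant, and the saddle point shows a C6-H6a distance of 1.76 Å at the transition state. On that stretched bond: the forecast of 1.55 Å for C6-H6a is 0.21 Å shorter than the calculated value. Its partner has a C6-H6b distance of 1.28 Å. Put the two side by side: C6-H6a at the transition state, 1.76 Å, is longer than C6-H6b, 1.28 Å. The bond orders can be set next to each other in the same manner: the bond order of C6-H6a at the transition state, 0.47, is smaller than that of C6-H6b, 0.54. The bond to oxygen appears as C6-O5 with a bond order of 1.12 at the transition state.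

What does the vibrational analysis say? It gives a single imaginary frequency of 1001i cm-1.

Next, the energies. Between the two sides the calculation finds a 77.8 kcal/mol reaction energy. For the way back there is a 14.8 kcal/mol reverse barrier above the products' complex. The forward climb comes out as a 92.6 kcal/mol barrier above the reactant. The blind forecast of 82.0 kcal/mol for the barrier lies 10.6 kcal/mol under the calculated value.

How far has each bond come at the saddle point? In shares of the change in bond order, H6a-H6b has made 41% of its change in bond order at the transition state, C6-H6a has made 51% of its change in bond order, and C6-H6b has made 44% of its change in bond order. Over all three, the three forming and breaking bonds have made 45% of their change in bond order on average, and the same analysis yields a synchronicity of 0.93 at the transition state. That brings you to the position of the saddle point: the blind forecast that the transition state would be late does not hold: the transition state is central.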